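Notes to self on the insertion of an alkene into a carbon-nitrogen bond. On first seeing the structures, the forecaster thought of a four-centre exchange between two closed-shell partners. It reasoned that the orbitals could not overlap in phase all the way round such a ring, so the barrier should be large. The forecaster argued that the imino groups next to the breaking bond could take up some developing negative charge. It thought that the lone pair on the amine nitrogen would push into one alkene carbon while the old bond was still partly intact. The forecaster judged that this polar help would bring the barrier somewhat under the worst case for an unactivated exchange of this kind. For the geometry, the forecaster reasoned that the breaking bond should be stretched a good way before the new bonds could pay for it. It expected the new carbon-nitrogen bond to be partly made, with a similar stretch in the old one. The forecaster concluded that the transition state would be central, since it pictured the saddle point high above both ends of the path.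

Now the structures themselves, so that I keep the labels straight. The whole step is `[CH2:2]=[CH2:5].[H]/N=C\[C:8](=N/[H])[NH:7]C>>[H]/N=C\[C:8](=N/[H])[CH2:2][CH2:5][NH:7]C`. For the names, partner A is `[H]/N=C\[C:8](=N/[H])[NH:7]C`, which bears N7 and C8, and partner B is `[CH2:2]=[CH2:5]`, which bears C2 and C5. As drawn, C2-C8 forms, C5-N7 forms and N7-C8 breaks. The methylamino group therefore ends up two carbons away from the carbon that bore it. The reacting atoms make a ring of four atoms at the transition state.

Geometry comes next, taken from the optimised saddle point. The new bond to nitrogen shows a C5-N7 distance of 1.67 Å at the transition state, on its way to a C5-N7 distance of 1.45 Å at the product end of the path. On that contact: the blind forecast of 2.05 Å for C5-N7 at the transition state is 0.38 Å longer than the calculated value. The old bond starts with an N7-C8 distance of 1.37 Å at the reactant end of the path, and the saddle point has an N7-C8 distance of 1.51 Å at the transition state. The forecast of 1.95 Å for N7-C8 is 0.44 Å longer than the calculated value. The remaining contact of the ring has a C2-C8 distance of 2.41 Å.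

How far has each bond come? A word on definitions: bond orders are Wiberg bond orders in the IAO basis and charges are IAO charges, at B3LYP-D3(BJ)/def2-SVP. In those terms, C5-N7 stands at 68% of its change in bond order at the transition state, while N7-C8 stands at 26% of its change in bond order. For the carbon-carbon contact, C2-C8 stands at 20% of its change in bond order. As an overall figure, the three forming and breaking bonds have made 38% of their change in bond order on average. Where the saddle point sits on the path: the blind forecast that the transition state would be central does not hold: the transition state is early.

The sequence is worth writing down too: along the path C5-N7 changes before C2-C8, and along the path N7-C8 lags behind C5-N7. All the same, along the path the bonds change in one stage. The charges on the alkene carbons are worth a look beside their starting values. C2 goes from a charge of -0.27 e on C2 at the reactant end of the path to a charge of -0.53 e on C2 at the transition state. C5 goes from a charge of -0.28 e on C5 at the reactant end of the path to a charge of -0.12 e on C5 at the transition state. Between the molecules, partner A has given up 0.16 e of charge at the transition state.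

Last, the energies. The convention for these notes: barriers are counted from the complex of the two partners; unless something else is named they are given in electronic energy, in the gas phase, at ωB97M-V/def2-TZVP//B3LYP-D3(BJ)/def2-SVP. Across the saddle point the calculation finds a reaction energy in electronic energy between the minima at the two ends of the path at ωB97M-V/def2-TZVP//B3LYP-D3(BJ)/def2-SVP in the gas phase that comes to -9.5 kcal/mol. A second functional gives a 58.0 kcal/mol barrier in electronic energy above the complex of the two partners at M06-2X/def2-TZVP//B3LYP-D3(BJ)/def2-SVP in the gas phase. The reference value for the climb is a 58.8 kcal/mol barrier in electronic energy above the complex of the two partners at ωB97M-V/def2-TZVP//B3LYP-D3(BJ)/def2-SVP in the gas phase. For the height, the blind forecast of 48.0 kcal/mol for the barrier in electronic energy above the complex of the two partners at ωB97M-V/def2-TZVP//B3LYP-D3(BJ)/def2-SVP in the gas phase lies 10.8 kcal/mol under the calculated value.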